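How far along its path does the saddle point of this step lie, and where does that place the step among others of its class? Begin at the reactant end of the path, before any bond has started to change. The reaction as drawn is `Clc1ccc([C:1]#[N+:2][S-:9])cc1.CC(C)(C)[C:7]#[CH:5]>>CC(C)(C)[c:7]1[s:9][n:2][c:1](-c2ccc(Cl)cc2)[cH:5]1`. The step drawn here, read from left to right, is a 1,3-dipolar cycloaddition of a nitrile sulfide to an alkyne.

The nitrile sulfide is `[S-:9][N+:2]#[C:1]c1ccc(Cl)cc1`. Its reacting part is a chain of three atoms, C1, N2 and S9. C1 is joined to N2 by a triple bond, and N2 is joined to S9. The structure carries a positive formal charge on N2 and a negative formal charge on S9. C1 bears a benzene ring with a chlorine atom para to the point of attachment. N2 bears no further group, and S9 has N2 as its sole neighbour.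

The alkyne is `[CH:5]#[C:7]C(C)(C)C`. Its triple bond joins C5 and C7 at the end of the molecule. C5 bears one hydrogen atom. C7 bears a tert-butyl group, whose central carbon holds three methyl groups.

The product is `CC(C)(C)[c:7]1[cH:5][c:1](-c2ccc(Cl)cc2)[n:2][s:9]1`. Two bonds form on the way to it. C1-C5 forms between the aryl-bearing carbon of the chain and the hydrogen-bearing carbon of the alkyne. S9-C7 forms between the sulfur atom and the carbon that bears the tert-butyl group. These new bonds tie both ends of the chain to the alkyne, so a ring closes. The ring of the product has five atoms, in the order S9, N2, C1, C5, C7. C1-N2 is drawn as a triple bond in the reactant and as a ring bond in the product, and C5-C7 is drawn the same way. Nitrogen and sulfur stay bonded, and the product is drawn with no formal charges. Each group stays where it was: the chlorophenyl ring on C1, beside N2 and C5; the hydrogen atom on C5, between C1 and C7; the tert-butyl group on C7, beside S9.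

At B3LYP-D3(BJ)/def2-SVP in the gas phase: electronic energies, counted from the complex of the two partners; a bond's progress is the share made of its change in Wiberg bond order between the path's two ends. The step has a barrier of 14.1 kcal/mol and a reaction energy of -73.7 kcal/mol. The saddle point has C1-C5 at 2.25 Å (bond order 0.25) and S9-C7 at 2.93 Å (bond order 0.18). The 205 steps of its class, computed alike, have a median of 18% for how far the two forming bonds have come at the saddle point, and eight of ten lie between 16% and 20%; here it is 18% on the mean: this step lies inside that span. Up to a reaction energy of -75.4 kcal/mol, their median, these steps make up the more downhill half, with saddle points at a median of 17%; the other half at 19%: in this class the bonds have come less far at the saddle points of the more downhill steps; this step is of the less downhill half. Beside two other classes computed alike, from the most downhill on, each with its median reaction energy and the median of how far the bonds have come at its saddle points: this step's own class, 205 steps: -75.4 kcal/mol, 18%; 657 steps of the kind a 1,3-dipolar cycloaddition of a diazo compound to an alkene: -23.3 kcal/mol, 34%; 71 steps of the kind a 1,3-dipolar cycloaddition of nitrous oxide to an alkene: +0.9 kcal/mol, 42%. On a next step of this step's class allow for 2 points to either side of the class's median: eight of ten or more of its steps lie within that; less far the more downhill that next step is. At the more reliable ωB97M-V/def2-TZVP the median reaction energy for this step's class would be about -83 kcal/mol in place of -75.4 kcal/mol. At ωB97M-V/def2-TZVP the median reaction energy for the 1,3-dipolar cycloaddition of a diazo compound to an alkene would be about -31 kcal/mol in place of -23.3 kcal/mol. At ωB97M-V/def2-TZVP the median reaction energy for the 1,3-dipolar cycloaddition of nitrous oxide to an alkene would be about -5 kcal/mol in place of +0.9 kcal/mol, so over half of the steps counted for it are downhill, not uphill.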